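`C[N+:6]#[C-:4].COC(=O)[c:7]1[n:5][n:9][c:11](C(=O)OC)[n:8][n:1]1`

Two bonds have to be made, C4-C7 and C4-C11, and as drawn none has to be broken outright: `C[N+:6]#[C-:4].COC(=O)[c:7]1[n:5][n:9][c:11](C(=O)OC)[n:8][n:1]1>>COC(=O)[C@@:7]12[C:4](=[N:6]C)[C@@:11](C(=O)OC)([N:9]=[N:5]1)[N:8]=[N:1]2`.

As drawn, from left to right, this step is a [4+1] cycloaddition of an isocyanide to a 1,2,4,5-tetrazine.

Can you see where the new bonds go? Both end on C4, the isocyanide carbon, which carries the formal negative charge on the left. C7 and C11 are two ring carbons of the tetrazine, and each of them bears an ester group. What else has to change? Read along the labels. C4-N6 is drawn triple on the left and double on the right. C7-N1, C7-N5, N8-C11 and C11-N9 lie in the six-membered ring of the tetrazine, and each drops to a single bond. N1-N8 rises to a double bond, and so does N9-N5. In the product, C4 bridges C7 and C11, and it stays bonded to N6, which carries the methyl group.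

So far you have only read the drawing. How high is the barrier to this step, and how far does that number differ from level to level? And what is the reaction energy?

Now for the energies. The level is B3LYP-D3(BJ)/def2-SVP in the gas phase and the energies are given in electronic energy, unless something else is named; a barrier is counted from the separated molecules. That level is also the one at which the saddle point and the minima on both sides were optimised, and every other level you meet here is a single point on those structures.

Keep those structures and change only the basis set in the name. Going from B3LYP-D3(BJ)/def2-SVP to B3LYP-D3(BJ)/def2-TZVP//B3LYP-D3(BJ)/def2-SVP, in electronic energy in the gas phase, raises the barrier, counted from the separated molecules, by 2.6 kcal/mol. Now take the level that differs in both parts of its name. Going from B3LYP-D3(BJ)/def2-SVP to M06-2X/6-311+G(d,p)//B3LYP-D3(BJ)/def2-SVP, in electronic energy in the gas phase, raises the barrier, counted from the separated molecules, by 2.9 kcal/mol. And the barriers themselves? Keeping the structures of the saddle point and of the minima on both sides as B3LYP-D3(BJ)/def2-SVP gave them, the barrier in electronic energy above the separated molecules in the gas phase is 6.5 kcal/mol at B3LYP-D3(BJ)/def2-SVP, 9.1 kcal/mol at B3LYP-D3(BJ)/def2-TZVP and 9.4 kcal/mol at M06-2X/6-311+G(d,p).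

Now turn to the two ends of the path. The reaction energy of this step comes out as a -10.6 kcal/mol reaction energy in electronic energy between the separate, relaxed molecules of the two sides at B3LYP-D3(BJ)/def2-SVP in the gas phase. Next, in the same order, comes a -6.5 kcal/mol reaction energy in electronic energy between the separate, relaxed molecules of the two sides at B3LYP-D3(BJ)/def2-TZVP//B3LYP-D3(BJ)/def2-SVP in the gas phase. The third level gives a -8.1 kcal/mol reaction energy in electronic energy between the separate, relaxed molecules of the two sides at M06-2X/6-311+G(d,p)//B3LYP-D3(BJ)/def2-SVP in the gas phase.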